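In `O=C1CC[N+:5](=[CH2:4])[N-:7]1.C1CC1[CH:6]=[CH2:9]>>O=C1CC[N:5]2[CH2:4][CH2:9][C@H:6](C3CC3)[N:7]12`, C4-C9 and N7-C6 form as new bonds, while C4-N5 and C9-C6 each drops to a single bond. The step drawn here, read from left to right, is a 1,3-dipolar cycloaddition of an azomethine imine to an alkene. The azomethine imine is a five-membered ring built from N5, N7, a carbonyl carbon and two methylene carbons. N7 is joined to N5 and to the carbonyl carbon, and it carries the negative formal charge. N5 carries the positive formal charge and holds C4, a methylene carbon outside the ring, by a double bond. The alkene has C9 as its methylene end, and C6 bears one hydrogen and a cyclopropyl group. The product carries no formal charge and has two five-membered rings that share the nitrogen-nitrogen bond. The new ring runs N5, C4, C9, C6, N7. In the product, C6 carries hydrogen, the cyclopropyl group, C9 and N7, and it is drawn with one configuration. The zero of every barrier is the separated molecules; no structure was relaxed in a solvent model: each such model acts on the gas-phase geometries as they are; the level is B3LYP-D3(BJ)/def2-SVP throughout, and the kind of energy is electronic. This step has a barrier of 2.1 kcal/mol in the gas phase and one of 6.3 kcal/mol in a conductor-like polarizable continuum model of acetonitrile, a shift of +4.2 kcal/mol with the change of medium. Taking the 221 counted steps of the class together, a median shift of +3.0 kcal/mol is found, and a span of +1.4 kcal/mol to +5.1 kcal/mol for eight of ten; this step belongs to those counted and lies within that span. When a further step of the class is taken up, add 3.0 kcal/mol to its barrier in the gas phase to estimate the one in the conductor-like model of acetonitrile; the margin that goes with the estimate is 2.1 kcal/mol, the span's greatest distance from the median; no error of a continuum model is in that margin, only the spread of the shift; at 2.1 kcal/mol the margin is over half of the median's 3.0 kcal/mol: the rule says which way the barrier shifts rather than how far. Taking this step as the case, 2.1 kcal/mol plus 3.0 kcal/mol is 5.1 kcal/mol, beside 6.3 kcal/mol computed in the conductor-like model of acetonitrile, and that leaves 1.2 kcal/mol, inside the margin; had nothing been added, 4.2 kcal/mol would lie between the two.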